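How far apart do two kinds of calculation put the barrier of this step, and what do I allow for on a next step like it?

Start with the groups on the drawing, which has a hydroxyl group at one end of the chain and an aldehyde group at the other: `O=CC[C:6]#[C:1][CH2:9][OH:5]>>O=CC[C:6](=[C:1]=[CH2:9])[OH:5]`. In this step, as in every member of its class, a carbon-oxygen bond forms, a carbon-oxygen bond breaks, a carbon-carbon single bond becomes a double bond and a carbon-carbon triple bond becomes a double bond; the members are steps that start from one molecule, all from two public data sets and recomputed here. In the steps of one class the same bonds change and the same ones share an atom; the members have at most 8 non-hydrogen atoms.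

The reactant is an unbranched chain of five carbons, and its alkyne carbons are C6 and C1. C1 is joined to the methylene carbon C9, and C9 bears the hydroxyl oxygen O5. C6 is joined to a second methylene carbon, and that carbon carries the aldehyde group. The hydroxyl oxygen passes from one carbon to another: O5-C9 breaks and O5-C6 forms, a new carbon-oxygen bond at the alkyne carbon C6. C9-C1 rises to a double bond, and C1-C6, the triple bond of the reactant, is a double bond in the product. At the saddle point, O5, C6, C1 and C9 form a ring of four atoms. The product is an allene: C1 carries two double bonds, C9 is a methylene end, and C6 bears the hydroxyl group and the chain with the aldehyde group.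

Geometries from B3LYP-D3(BJ)/def2-SVP; on them electronic energies in the gas phase, barriers from the minimum at the reactant end of the path. At B3LYP/def2-SVP this step's barrier is 68.0 kcal/mol, at B3LYP-D3(BJ)/def2-SVP 66.7 kcal/mol: a move by -1.3 kcal/mol. Over 34 steps of the class, computed alike, that change has a median of -0.8 kcal/mol; its middle eight tenths run from -1.4 kcal/mol to -0.5 kcal/mol: this step lies inside that span. For a next step of this class computed alike, add the class's median to its barrier at B3LYP/def2-SVP and allow 0.6 kcal/mol either way for the barrier at B3LYP-D3(BJ)/def2-SVP: it held in eight of ten or more of these steps. Taken as it is, this step's barrier at B3LYP/def2-SVP misses the one at B3LYP-D3(BJ)/def2-SVP by 1.3 kcal/mol; the class's median added gives a sum of 67.2 kcal/mol, 0.5 kcal/mol away: within the allowance. This step is itself among the 34 steps counted.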